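The bonds at stake can be read from the drawn reaction, `CO[C:2](=[CH2:6])[CH-:5][N+:1](c1cc(F)cc(F)c1)=[CH2:9]>>CO[C:2]1=[CH:5][N:1](c2cc(F)cc(F)c2)[CH2:9][CH2:6]1`. C9-C6 forms and joins the two methylene ends of the reactant. N1-C9 drops to a single bond, C2-C6 drops to a single bond as well, and C5-C2 rises to a double bond. In the reactant, N1 carries the formal positive charge and C5 the formal negative charge. The methoxy group stays on C2, and the phenyl ring with its two fluorines stays on N1. The product holds a five-membered ring with one nitrogen atom in it, and its drawing shows no formal charge.

The step drawn here, read from left to right, is a 1,5-electrocyclisation of a C-vinyl azomethine ylide.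

What, then, is meant by the barrier of this step? Which kind of energy is quoted, from which zero, at which level and in which medium? How high is the barrier under that convention, how far does it move when the level changes on unchanged geometries, and what happens to it in a continuum solvent? And where does the step end in energy?

Any answer needs a convention. Energies are given in electronic energy at ωB97M-V/def2-TZVP//B3LYP-D3(BJ)/def2-SVP in the gas phase and a barrier is counted from the reactant at its lowest located minimum, unless something else is named. For the closure of the ring, the calculation finds a barrier of 8.6 kcal/mol in electronic energy above the reactant at its lowest located minimum at ωB97M-V/def2-TZVP//B3LYP-D3(BJ)/def2-SVP in the gas phase.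

That is one number for this saddle point, and the same geometries support others. On the geometries optimised at B3LYP-D3(BJ)/def2-SVP, the saddle point's and those of the minima on both sides, the barrier in electronic energy above the reactant at its lowest located minimum in the gas phase comes to 9.5 kcal/mol at B3LYP-D3(BJ)/def2-SVP, 9.5 kcal/mol at B3LYP/6-31G(d), 10.1 kcal/mol at M06-2X/6-311+G(d,p), 10.1 kcal/mol at M06-2X/def2-TZVP and 8.6 kcal/mol at ωB97M-V/def2-TZVP. Each value can be set beside the one from the level that produced the geometries, and three such pairs are available. In the first pair, from B3LYP-D3(BJ)/def2-SVP to B3LYP/6-31G(d)//B3LYP-D3(BJ)/def2-SVP the barrier, counted from the reactant at its lowest located minimum, moves by 0.0 kcal/mol: the two values count as about the same; both barriers are in electronic energy in the gas phase. In the second pair, from B3LYP-D3(BJ)/def2-SVP to M06-2X/6-311+G(d,p)//B3LYP-D3(BJ)/def2-SVP the barrier, counted from the reactant at its lowest located minimum, moves by 0.6 kcal/mol: the two values count as about the same; both barriers are in electronic energy in the gas phase. In the third pair, from B3LYP-D3(BJ)/def2-SVP to M06-2X/def2-TZVP//B3LYP-D3(BJ)/def2-SVP the barrier, counted from the reactant at its lowest located minimum, moves by 0.6 kcal/mol: the two values count as about the same; both barriers are in electronic energy in the gas phase.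

The medium is the last thing varied here, and it enters through two solvents, each in two continuum models. At B3LYP-D3(BJ)/def2-SVP, in electronic energy, a conductor-like polarizable continuum model of acetonitrile in place of the gas phase lowers the barrier, counted from the reactant at its lowest located minimum, by 1.4 kcal/mol. Next, at B3LYP-D3(BJ)/def2-SVP, in electronic energy, the SMD (solvation model based on density) continuum model of acetonitrile in place of the gas phase lowers the barrier, counted from the reactant at its lowest located minimum, by 1.6 kcal/mol. Turning to the second solvent, at B3LYP-D3(BJ)/def2-SVP, in electronic energy, a conductor-like polarizable continuum model of toluene in place of the gas phase moves the barrier, counted from the reactant at its lowest located minimum, by 0.7 kcal/mol: the two values count as about the same. Then, at B3LYP-D3(BJ)/def2-SVP, in electronic energy, the SMD (solvation model based on density) continuum model of toluene in place of the gas phase moves the barrier, counted from the reactant at its lowest located minimum, by 0.7 kcal/mol: the two values count as about the same.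

There remains the place where the step leads, the ring of the product. The step has a reaction energy that comes to -48.6 kcal/mol in electronic energy between the minima at the two ends of the path at B3LYP-D3(BJ)/def2-SVP in the gas phase. The closure has a reaction energy that comes to -52.5 kcal/mol in electronic energy between the minima at the two ends of the path at ωB97M-V/def2-TZVP//B3LYP-D3(BJ)/def2-SVP in the gas phase.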